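`CC[N+:8](=[CH2:2])[O-:4].CO[C:5]#[CH:3]>>CC[N:8]1[CH2:2][C:5](OC)=[CH:3][O:4]1`

`c1ccc([N+:8](=[CH2:2])[O-:4])cc1.CO[C:5]#[CH:3]>>CO[C:5]1=[CH:3][O:4][N:8](c2ccccc2)[CH2:2]1`

One class holds both reactions shown: taken from left to right as drawn, either one is a 1,3-dipolar cycloaddition of a nitrone to an alkyne.

The single change between the two reactions is the group on N8: the ethyl member carries an ethyl group there, the phenyl member a phenyl group. On the left-hand side of each reaction stand two molecules. One is the nitrone, in which N8 bears a formal positive charge and a double bond to the methylene carbon C2, and O4 bears a formal negative charge. The other is the alkyne, with a triple bond between C5 and C3; a methoxy group sits on C5, and C3 carries a hydrogen. On the right-hand side of each reaction stands one molecule without formal charges, a ring of five atoms in the order N8, C2, C5, C3, O4. The right-hand side has two bonds that the left-hand side lacks: C2-C5 and O4-C3. C2-N8 drops to a single bond. C5-C3, a triple bond on the left-hand side, is a double bond on the right-hand side. The varied group is bonded to N8 on both sides, directly on an atom whose bond to C2 changes.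

For both members the reaction energy is taken between the separate, relaxed molecules of the two sides, right-hand side less left-hand side; two reaction energies within 1.0 kcal/mol of each other are too close to call; otherwise the more negative one is named as the lower; the structures of reactants and products were optimised once, at B3LYP-D3(BJ)/def2-SVP, and their harmonic frequencies come from that level too; what is compared throughout is the reaction energy at B3LYP-D3(BJ)/def2-SVP in the gas phase; zero-point correction means adding, for each molecule, the energy that its harmonic vibrations keep at absolute zero. Taken in electronic energy, the reaction energy is -53.6 kcal/mol in the ethyl member's case and -58.4 kcal/mol in the phenyl member's, so that the phenyl member lies 4.8 kcal/mol lower. The ethyl member's reaction energy in the zero-point-corrected energy amounts to -49.4 kcal/mol, the phenyl member's to -54.2 kcal/mol: the phenyl member is lower in reaction energy by 4.8 kcal/mol. The phenyl member's reaction energy less the ethyl member's equals the energy of an exchange on paper, in which the phenyl member's reaction runs forwards and the ethyl member's backwards. The shifts from electronic energy to the zero-point-corrected energy are +4.2 kcal/mol (the ethyl member) and +4.2 kcal/mol (the phenyl member): the difference stays at -4.8 kcal/mol, the same to the tenth. For 301 pairs from 307 reactions of the class, a pair's difference changes by a median of 0.2 kcal/mol, against 4.0 kcal/mol for a reaction energy alone, both as sizes; in eight pairs out of ten the change is 0.4 kcal/mol or less; a lower member can be named in electronic energy in 193 pairs: in the zero-point-corrected energy the same member is lower in 187, the other in none, and the call is too close in 6; this pair is part of that count. If the pair is a new one of this class, estimate the difference in the zero-point-corrected energy by the one in electronic energy; eight times out of ten the two lie within 0.4 kcal/mol; the ranking is kept in 187 of 193 ranked pairs; the 0.2 kcal/mol of a difference compares with 4.0 kcal/mol for a reaction energy on its own: at least double; the accuracy of the harmonic treatment is not what these counts test. The rule holds exactly here: the difference is the same to the tenth at both settings; in electronic energy as in the zero-point-corrected energy, the lower reaction energy belongs to the phenyl member.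

How often such an estimate holds was counted on some computed cases of the class; for further cases it may hold less often.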